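Which bonds have to be made and which broken, atom by atom, in `FC(F)[C:3]#[N+:9][S-:4].C1CC[C:2](=[O:7])C1>>FC(F)[C:3]1=[N:9][S:4][C:2]2(CCCC2)[O:7]1`? As drawn, from left to right, this step is a 1,3-dipolar cycloaddition of a nitrile sulfide to a carbonyl group.

Start on the left side, and you see two molecules. One is a chain of three reacting atoms, C3, N9 and S4: C3 is triple-bonded to N9 and also bears a difluoromethyl group, N9 carries a formal plus charge, and S4 a formal minus charge. The other is cyclopentanone, a five-membered carbon ring in which C2 is double-bonded to O7 and has two ring methylene groups as neighbours. What do you find on the right? One molecule, with no formal charges. Two bonds form: C3-O7 and S4-C2. Does anything break outright? As drawn, nothing does. O7-C2 drops to a single bond, and C3-N9, triple on the left, is a double bond on the right. Now look at the new ring: C3, N9, S4, C2 and O7 make up its five members. Where does it meet the old ring? At C2, the one atom the two rings share, a spiro centre that carries O7, S4 and the two ring methylene groups. S4, a chain end on the left, now links N9 to C2.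

Each reaction energy is taken between the separate, relaxed molecules of the two sides; the geometries come from B3LYP-D3(BJ)/def2-SVP and stay the same at both levels; the energies are electronic, in the gas phase. This step's reaction energy reads -35.1 kcal/mol at B3LYP-D3(BJ)/def2-SVP and -43.7 kcal/mol at ωB97M-V/def2-TZVP; that is a shift of -8.6 kcal/mol. Within the class, over 63 counted steps, shifts run from -10.0 kcal/mol to -6.9 kcal/mol in eight cases of ten, with a median of -8.3 kcal/mol; among those counted, this step lies inside that span. For a further step in this class, take 8.3 kcal/mol off the value at B3LYP-D3(BJ)/def2-SVP, and the result estimates that step's reaction energy at ωB97M-V/def2-TZVP, allowing 1.7 kcal/mol, as far as that span reaches from the median; the margin tells how well the one level can stand in for the other in this class, not how accurate either is. On this step: -35.1 kcal/mol less 8.3 kcal/mol gives -43.4 kcal/mol, where ωB97M-V/def2-TZVP gives -43.7 kcal/mol, 0.3 kcal/mol away, inside the margin.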